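Start with what is drawn. The first partner, `[H]/N=[C:6](\C)[N@H+:8](C)[CH-:3]C`, carries its formal charges on neighbouring atoms: C3 is a carbanion bearing a methyl group, and N8 next to it is an ammonium nitrogen bearing a methyl group and a hydrogen. N8 is also bonded to C6, the carbon of an imine unit, and C6 has a methyl group of its own besides its double bond to nitrogen. The second partner is methane, `[CH4:1]`, with H1 on C1.

The products are `C[C:6](=N)[CH3:1]` and `C[CH2:3][NH:8]C`. Reading across the arrow, four bonds change. C3-H1 forms and C1-C6 forms, while H1-C1 breaks and N8-C6 breaks. Methane is split across the first partner: its hydrogen goes to the carbanion carbon, its methyl group goes to the imine carbon, and the amine leaves from C6. The reacting atoms C1, H1, C3, N8 and C6 form a ring of five at the transition state.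

That leaves several things open. Do the four bonds change as one event or in sequence? Where on the path does the transition state lie? How high is the barrier?

Two conventions are needed to follow the path. For the bonds, the bond orders are of Wiberg's kind, in the IAO basis and the charges are IAO charges. For the energies, energies are given in electronic energy at B3LYP-D3(BJ)/def2-SVP in the gas phase, unless something else is named, and a barrier is counted from the complex of the two partners.

Look at the start of the stretch, and there at the gap from H1 to the carbanion carbon and the gap from C1 to the imine carbon: at 1% of the stretch of the path in which the bonds change the electronic energy at B3LYP-D3(BJ)/def2-SVP in the gas phase is 10.4 kcal/mol above the complex of the two partners, with C3-H1 at 1.96 Å (bond order 0.10), C1-C6 at 2.86 Å (0.01), H1-C1 at 1.11 Å (0.86), N8-C6 at 1.51 Å (0.89).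

The next thing to ask is where the top of the profile comes. In the calculation, the transition state lies at 19% of the stretch of the path in which the bonds change. With an eye on the hydrogen between its two carbons, at 19% of the stretch of the path in which the bonds change the electronic energy at B3LYP-D3(BJ)/def2-SVP in the gas phase is 25.9 kcal/mol above the complex of the two partners, with C3-H1 at 1.36 Å (bond order 0.51), C1-C6 at 2.63 Å (0.14), H1-C1 at 1.49 Å (0.43), N8-C6 at 1.52 Å (0.86). The climb appears as a barrier in electronic energy above the complex of the two partners at B3LYP-D3(BJ)/def2-SVP in the gas phase that comes to 25.9 kcal/mol. Single-point energies on the same geometries give a barrier in electronic energy above the complex of the two partners at ωB97M-V/def2-TZVP//B3LYP-D3(BJ)/def2-SVP in the gas phase that comes to 29.0 kcal/mol.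

Now the sequence. For the hydrogen transfer itself, along the path H1-C1 and C3-H1 change together. For the methyl group of methane, along the path C1-C6 lags behind H1-C1. For the departure of the amine, along the path N8-C6 lags behind C1-C6.

What remains is the product end, where the distance between N8 and C6 and the new carbon-carbon bond are the things to check: at 100% of the stretch of the path in which the bonds change the electronic energy at B3LYP-D3(BJ)/def2-SVP in the gas phase is 43.6 kcal/mol below the complex of the two partners, with C3-H1 at 1.10 Å (bond order 0.93), C1-C6 at 1.52 Å (1.00), H1-C1 at 2.62 Å (0.00), N8-C6 at 2.17 Å (0.15).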